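`CCC(=O)[C@@H:5]([CH:4]=[CH2:1])[O:3][C:7]#[N:2]`

Let us draw the ring in which the bonds change: C1, C4, C5, O3, C7, N2, six atoms in all, and at the saddle point the calculation labels the ketone carbonyl group s-cis to the forming C5-C4 double bond. Our starting material is `CCC(=O)[C@@H:5]([CH:4]=[CH2:1])[O:3][C:7]#[N:2]`. C5 carries the ethyl ketone, the vinyl group and the oxygen of the cyanate. The product is `CCC(=O)/[CH:5]=[CH:4]\[CH2:1][N:2]=[C:7]=[O:3]`.

We read the changes off the two drawings. N2-C1 forms. O3-C5 breaks. C5-C4 rises to a double bond, and C4-C1 drops to a single bond. In the cyanate part, C7-O3 rises to a double bond, while N2-C7 goes from triple to double as drawn. One saddle point, then, and one step.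

Now somebody in the room asks how high the barrier is. We have to ask back: the barrier in which kind of energy? Does the vibrational ground level move it? Does the thermal part move it? Does it matter how the softest vibrations are handled, or which standard state we write down?

We need a convention before anything goes on the board: energies are given in electronic energy at ωB97M-V/def2-TZVP//B3LYP-D3(BJ)/def2-SVP in the gas phase, unless something else is named, and a barrier is counted from the reactant at its lowest located minimum.

On that footing we write down a barrier in electronic energy above the reactant at its lowest located minimum at ωB97M-V/def2-TZVP//B3LYP-D3(BJ)/def2-SVP in the gas phase that comes to 19.5 kcal/mol.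

We walk on from there, one correction at a time. For the vibrational ground level, going from electronic energy to electronic energy with zero-point energy at B3LYP-D3(BJ)/def2-SVP in the gas phase moves the barrier, counted from the reactant at its lowest located minimum, by 0.8 kcal/mol, which counts as about the same. With that correction the board shows a barrier in electronic energy with zero-point energy above the reactant at its lowest located minimum at ωB97M-V/def2-TZVP//B3LYP-D3(BJ)/def2-SVP in the gas phase that comes to 18.8 kcal/mol.

Next come the thermal terms, where going from electronic energy to enthalpy at B3LYP-D3(BJ)/def2-SVP in the gas phase lowers the barrier, counted from the reactant at its lowest located minimum, by 1.2 kcal/mol. The calculation arrives at a barrier in enthalpy above the reactant at its lowest located minimum at ωB97M-V/def2-TZVP//B3LYP-D3(BJ)/def2-SVP in the gas phase that comes to 18.4 kcal/mol.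

Then the quantity that a rate constant actually feels. The free energy of activation is the difference in free energy between the transition state and the reactant, with the entropy term at the chosen temperature set against the enthalpy. For this step, going from electronic energy to free energy (harmonic, 1 atm) at B3LYP-D3(BJ)/def2-SVP in the gas phase moves the barrier, counted from the reactant at its lowest located minimum, by 0.3 kcal/mol, which counts as about the same. In our column that becomes a barrier in free energy (harmonic, 1 atm) above the reactant at its lowest located minimum at ωB97M-V/def2-TZVP//B3LYP-D3(BJ)/def2-SVP in the gas phase that comes to 19.8 kcal/mol.

What does the change of standard state do to a step in which a single molecule goes to a single molecule? We find a barrier in free energy (harmonic, 1 M) above the reactant at its lowest located minimum at ωB97M-V/def2-TZVP//B3LYP-D3(BJ)/def2-SVP in the gas phase that comes to 19.8 kcal/mol.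

What remains is the treatment of the low modes. There, going from electronic energy to free energy (low modes after Grimme, 1 atm) at B3LYP-D3(BJ)/def2-SVP in the gas phase moves the barrier, counted from the reactant at its lowest located minimum, by 0.1 kcal/mol, which counts as about the same. Our final entry on the board is a barrier in free energy (low modes after Grimme, 1 atm) above the reactant at its lowest located minimum at ωB97M-V/def2-TZVP//B3LYP-D3(BJ)/def2-SVP in the gas phase that comes to 19.5 kcal/mol.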